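Start with the drawing and ask what sits on the reacting atoms: `[CH2:5]=[CH:9][CH:7]=[CH2:3].CC[C:2]#[C:6]C(=O)OC>>CC[C:2]1=[C:6](C(=O)OC)[CH2:3][CH:7]=[CH:9][CH2:5]1`. On the alkyne `CC[C:2]#[C:6]C(=O)OC`, C6 carries the ester group and C2 carries an ethyl group. On the diene `[CH2:5]=[CH:9][CH:7]=[CH2:3]`, C5 and C3 are methylene ends, and C9 and C7 are the two inner carbons. Which bonds must change? C5-C2 forms and C3-C6 forms, and these two new bonds close a ring of six atoms. C9-C7 rises to a double bond. C5-C9 drops to a single bond, and C7-C3 drops to a single bond. C2-C6, a triple bond in the alkyne, stands as a double bond in the ring of `CCC1=C(C(=O)OC)CC=CC1`.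

As drawn, from left to right, this step is a Diels-Alder reaction with an alkyne as the dienophile.

Turning an acyl group about its bond to the alkyne carbon can give more than one saddle point, and this record holds one, so its barrier is not shown to be the lowest; in a check of twelve reactions of ester and ketone alkynes (b3lyp-d3bj with def2-svp, three starts each, one group turned) two or three were found, the next about as high as the lowest on ten.

What would you expect from the structures alone? The forecaster reasoned that the ester group would lower the alkyne's empty orbital and polarize it. It reasoned that the ethyl group would partly offset this activation. The forecaster thought the diene would have to adopt its s-cis shape at some cost. It expected the linear alkyne to pay for bending at both carbons. The forecaster concluded that these terms would fix one figure for the barrier. For the reaction energy, the forecaster reasoned that two pi bonds would be traded for two new carbon-carbon sigma bonds. It expected the ester's conjugation with the new ring double bond to add to the energy released.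

One convention comes before the first energy: unless the sentence names something else, read every energy as electronic energy at ωB97M-V/def2-TZVP on geometries from B3LYP-D3(BJ)/def2-SVP in the gas phase and every barrier as measured from the separated molecules. How high is the saddle point, then? The calculation gives the step a 20.5 kcal/mol barrier in electronic energy above the separated molecules at ωB97M-V/def2-TZVP//B3LYP-D3(BJ)/def2-SVP in the gas phase. The blind forecast of 22.0 kcal/mol for the barrier in electronic energy above the separated molecules at ωB97M-V/def2-TZVP//B3LYP-D3(BJ)/def2-SVP in the gas phase came out 1.5 kcal/mol too high, which counts as a hit.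

Now change the kind of energy and keep the saddle point. Bring in the zero-point energy and you reach a 21.9 kcal/mol barrier in electronic energy with zero-point energy above the separated molecules at ωB97M-V/def2-TZVP//B3LYP-D3(BJ)/def2-SVP in the gas phase. Next comes enthalpy, with a 21.2 kcal/mol barrier in enthalpy above the separated molecules at ωB97M-V/def2-TZVP//B3LYP-D3(BJ)/def2-SVP in the gas phase. What does free energy say? You read a 35.0 kcal/mol barrier in free energy (harmonic, 1 atm) above the separated molecules at ωB97M-V/def2-TZVP//B3LYP-D3(BJ)/def2-SVP in the gas phase. Treat the low modes after Grimme and you read a 35.1 kcal/mol barrier in free energy (low modes after Grimme, 1 atm) above the separated molecules at ωB97M-V/def2-TZVP//B3LYP-D3(BJ)/def2-SVP in the gas phase.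

The standard state of a free energy for dissolved molecules is a fixed reference concentration, a molar one, at which each species is counted in place of a reference pressure. The molar standard state brings a 33.1 kcal/mol barrier in free energy (harmonic, 1 M) above the separated molecules at ωB97M-V/def2-TZVP//B3LYP-D3(BJ)/def2-SVP in the gas phase. With the low modes after Grimme, it brings a 33.2 kcal/mol barrier in free energy (low modes after Grimme, 1 M) above the separated molecules at ωB97M-V/def2-TZVP//B3LYP-D3(BJ)/def2-SVP in the gas phase.

What happens if you keep the geometries and change the level? One set of structures, the saddle point and the minima on both sides as optimised at B3LYP-D3(BJ)/def2-SVP, gives a barrier in electronic energy above the separated molecules in the gas phase of 15.1 kcal/mol at B3LYP-D3(BJ)/def2-SVP, 17.9 kcal/mol at B3LYP-D3(BJ)/def2-TZVP, 13.8 kcal/mol at PBE0-D3(BJ)/def2-SVP, 19.3 kcal/mol at ωB97X-D/def2-SVP and 20.5 kcal/mol at ωB97M-V/def2-TZVP. Take each against the level of the geometry. For the basis set, in electronic energy in the gas phase, the change from B3LYP-D3(BJ)/def2-SVP to B3LYP-D3(BJ)/def2-TZVP//B3LYP-D3(BJ)/def2-SVP raises the barrier, counted from the separated molecules, by 2.8 kcal/mol. For a change of functional, in electronic energy in the gas phase, the change from B3LYP-D3(BJ)/def2-SVP to PBE0-D3(BJ)/def2-SVP//B3LYP-D3(BJ)/def2-SVP lowers the barrier, counted from the separated molecules, by 1.3 kcal/mol. Then in electronic energy in the gas phase, the change from B3LYP-D3(BJ)/def2-SVP to ωB97X-D/def2-SVP//B3LYP-D3(BJ)/def2-SVP raises the barrier, counted from the separated molecules, by 4.2 kcal/mol.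

Where does the step lead? The calculation finds a reaction energy that comes to -64.8 kcal/mol in electronic energy between the minima at the two ends of the path at B3LYP-D3(BJ)/def2-SVP in the gas phase. The step has a reaction energy that comes to -63.8 kcal/mol in electronic energy between the minima at the two ends of the path at ωB97M-V/def2-TZVP//B3LYP-D3(BJ)/def2-SVP in the gas phase. It also has a reaction energy that comes to -65.0 kcal/mol in electronic energy between the separate, relaxed molecules of the two sides at ωB97M-V/def2-TZVP//B3LYP-D3(BJ)/def2-SVP in the gas phase. The blind forecast of -50.0 kcal/mol for the reaction energy in electronic energy between the separate, relaxed molecules of the two sides at ωB97M-V/def2-TZVP//B3LYP-D3(BJ)/def2-SVP in the gas phase came out 15.0 kcal/mol too high.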